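Before any number is quoted, it pays to ask what is reacting. In `C1CC1[C:9]([CH:2]=[CH2:3])=[O:7]` the carbonyl carbon C9 carries a cyclopropyl group, the oxygen O7 and the vinyl carbon C2, which ends in the methylene C3. In `C1[CH:8]=[CH:6]1` the two alkene carbons C8 and C6 share a three-membered ring with one methylene. The product `C1CC1[C:9]1=[CH:2][CH2:3][C@@H:8]2C[C@@H:6]2[O:7]1` is reached when C3-C8 forms and O7-C6 forms. Beside these, C2-C9 rises to a double bond, while C3-C2, C9-O7 and C8-C6 each drop to a single bond. At the saddle point the reacting atoms form a ring of six atoms, and its shape is exo.

How high is the barrier? That question has to be sharpened: in which kind of energy, and counted from where? One convention has to be fixed: energies are given in electronic energy at ωB97M-V/def2-TZVP//B3LYP-D3(BJ)/def2-SVP in the gas phase, unless something else is named, and a barrier is counted from the separated molecules. Under that convention the calculation finds a 16.3 kcal/mol barrier in electronic energy above the separated molecules at ωB97M-V/def2-TZVP//B3LYP-D3(BJ)/def2-SVP in the gas phase.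

What does vibration do to this number? With the zero-point term included, the result is a 17.8 kcal/mol barrier in electronic energy with zero-point energy above the separated molecules at ωB97M-V/def2-TZVP//B3LYP-D3(BJ)/def2-SVP in the gas phase. The thermal step comes next, and it yields a 16.9 kcal/mol barrier in enthalpy above the separated molecules at ωB97M-V/def2-TZVP//B3LYP-D3(BJ)/def2-SVP in the gas phase. And the free energy? Here the computed value is a 30.2 kcal/mol barrier in free energy (harmonic, 1 atm) above the separated molecules at ωB97M-V/def2-TZVP//B3LYP-D3(BJ)/def2-SVP in the gas phase.

A sceptic then asks how far the softest vibrations can be trusted as harmonic oscillators. The treatment after Grimme lets the entropy of each vibration lie between that of a harmonic oscillator and that of a free rotor, moving toward the rotor as the vibration gets softer, while zero-point energy and enthalpy stay harmonic. Treated this way, the same saddle point has a 30.3 kcal/mol barrier in free energy (low modes after Grimme, 1 atm) above the separated molecules at ωB97M-V/def2-TZVP//B3LYP-D3(BJ)/def2-SVP in the gas phase. Which standard state is meant? Changing it leaves a 28.4 kcal/mol barrier in free energy (low modes after Grimme, 1 M) above the separated molecules at ωB97M-V/def2-TZVP//B3LYP-D3(BJ)/def2-SVP in the gas phase.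

The remaining question is the starting point of the count. From where else can the climb be counted? With the other starting point, one obtains a 19.6 kcal/mol barrier in electronic energy above the complex of the two partners at ωB97M-V/def2-TZVP//B3LYP-D3(BJ)/def2-SVP in the gas phase. In free energy the same change of zero leads to a 23.7 kcal/mol barrier in free energy (harmonic, 1 atm) above the complex of the two partners at ωB97M-V/def2-TZVP//B3LYP-D3(BJ)/def2-SVP in the gas phase. How far apart do the two zeros lie at the level of the geometry? There, counted from the complex of the two partners the barrier in electronic energy at B3LYP-D3(BJ)/def2-SVP in the gas phase is 4.5 kcal/mol higher than counted from the separated molecules. Keep basis-set superposition in mind: with a double-zeta basis, partners that sit close use each other's basis functions, so the complex and the saddle point both come out a few kcal/mol too low relative to the separated molecules.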